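Take the drawing alone and ask what it commits anyone to: `[O:1](/[C:3](=[CH:6]\CC(N1CCC(CC1)c1ccc(C(F)(F)F)cc1)=O)c1cccs1)[CH2:4][CH:8]=[CH2:7]>>c1cc(ccc1C(F)(F)F)C1CCN(C(C[C@@H:6]([CH2:7][CH:8]=[CH2:4])[C:3](c2sccc2)=[O:1])=O)CC1`. C3 carries the thiophene ring and O1, and it is doubly bonded to C6. C6 bears one hydrogen and a methylene group. That methylene group is joined to the amide carbonyl, whose nitrogen belongs to a piperidine ring. The ring in turn carries a phenyl group with a trifluoromethyl group on it. O1 is joined to C4, a methylene group, and C4 to C8, which is doubly bonded to the methylene end C7.

What has to change to give the product? The C7-C6 bond forms and the C4-O1 bond breaks. O1-C3 becomes double, C3-C6 falls to a single bond, C8-C4 becomes a double bond and C7-C8 becomes a single bond. As drawn, the step is a Claisen shift of an allyl enol ether.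

The drawing shows two sides and is silent on what lies between them. How long are the forming and the breaking bond at the saddle point? The optimised structure shows lengths of 2.24 Å for C7-C6 and 1.86 Å for C4-O1 in the transition structure. What are these lengths to be set against? For scale, the product has C7-C6 at 1.54 Å at the product end, and the reactant has C4-O1 at 1.44 Å at the path's start.

Length is one measure, and a sceptic asks for a second. That second measure is the bond order, and Wiberg bond orders come from GFN2-xTB. What do the two bonds show on this measure? The saddle point has a C7-C6 bond order of 0.32 at the saddle and a C4-O1 bond order of 0.49. And the bonds around C3? The same structure has a C3-C6 bond order of 1.43 and an O1-C3 bond order of 1.31. What of the allyl side? There the calculation returns a C8-C4 bond order of 1.34 and a C7-C8 bond order of 1.56.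

That leaves the question of height, and a careful reader wants to know what stands behind any figure. The origin of the structures and energies is a neural network potential, OrbMol v2. Note that gas-phase electronic energy is meant, measured from the starting minimum, unless said otherwise. How large is the barrier, then? The calculation returns a barrier that comes to 26.0 kcal/mol. Where does the step finish? It comes out with a -24.7 kcal/mol reaction energy from one end of the path to the other. One starting conformer underlies the barrier. The potential was built to copy ωB97M-V in def2-TZVPD. The energy of the saddle point was lowered by three tenths of a kcal/mol, a shift fitted to DFT on steps of this kind.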